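`C[B:7](C)[C@@H:2]1[CH:9]=[CH:1][CH:5]=[C:4]1F`

A dimethylboryl group sits on C2 and a fluorine on the neighbouring ring carbon C4 in the step `C[B:7](C)[C@@H:2]1[CH:9]=[CH:1][CH:5]=[C:4]1F>>C[B:7](C)[C@:4]1(F)[CH:2]=[CH:9][CH:1]=[CH:5]1`. The step drawn here, read from left to right, is a [1,5]-sigmatropic shift of a boryl group around a cyclopentadiene ring.

What is the reactant? It is a five-membered carbon ring with one saturated carbon, C2, which bears a hydrogen and the boron atom B7. The other four ring atoms make up a diene: a double bond joins C9 and C1, another joins C5 and C4, and a single bond links C1 to C5. C2 carries four different groups: the hydrogen, B7, C9 and C4.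

What sits at the two ends of the diene? Both ends are bonded to C2. C4 bears the fluorine and has no hydrogen, while C9 bears one hydrogen, as do C1 and C5. B7 is bonded to two methyl groups and to C2, and it has no formal charge.

Which bonds to boron change? B7-C2 breaks and B7-C4 forms, so the boryl group passes from one ring carbon to the ring carbon directly bonded to it. The two methyl groups stay on boron, and the bonds to them take no part in the change.

Which ring bonds change? C2-C9 rises to a double bond, and C5-C1 rises to a double bond. C4-C5 drops to a single bond, and C1-C9 drops to a single bond.

What is new in the product? In `C[B:7](C)[C:4]1(F)[CH:2]=[CH:9][CH:1]=[CH:5]1`, C4 is the saturated ring carbon and bears both the fluorine and the boron, while C2 keeps its hydrogen and belongs to the new diene.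

The geometries come from B3LYP-D3(BJ)/def2-SVP; the barriers, electronic energies in the gas phase, count from the reactant at its lowest located minimum. At B3LYP/def2-SVP this step's barrier is 11.9 kcal/mol, at B3LYP-D3(BJ)/def2-SVP 11.6 kcal/mol: a move by -0.3 kcal/mol. That move has a median of +0.1 kcal/mol in its class (38 steps computed alike) and runs from -0.9 kcal/mol to +0.8 kcal/mol in eight of ten: this step lies inside that span. A small median move, +0.1 kcal/mol: what counts on a next step of this class computed alike is the allowance, 1.0 kcal/mol around the barrier at B3LYP/def2-SVP with the median added: it held in eight of ten or more of these steps. For this step the sum is 12.0 kcal/mol and the barrier at B3LYP-D3(BJ)/def2-SVP 11.6 kcal/mol: 0.4 kcal/mol apart, within the allowance; taken as it is, the barrier at B3LYP/def2-SVP misses that at B3LYP-D3(BJ)/def2-SVP by 0.3 kcal/mol; this step is itself among the 38 steps counted.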